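`F[C:8]F.F[C:9]1=[CH:5]CCCC1>>F[C:8]1(F)[C@:9]2(F)CCCC[C@H:5]12`

`F[C:8]F.FC(F)[C:9]1=[CH:5]CCCC1>>FC(F)[C@:9]12CCCC[C@H:5]1[C:8]2(F)F`

As drawn, from left to right, either reaction is an addition of a singlet carbene to an alkene (cyclopropanation).

The fluoro member and the difluoromethyl member start from the same carbene, difluorocarbene: C8 carries two fluorines and has no other substituent. The alkene partner is a cyclohexene in both, and the six-membered ring stays whole from start to finish. Its double bond runs between C9 and C5. C5 carries one hydrogen, and C9 carries none. Two bonds form in each reaction: C8-C9 and C8-C5. C9-C5 drops to a single bond. Nothing else in the drawing changes its connections. One group is different, and it sits on C9, an atom that gains a bond to the carbene carbon. In the fluoro member that group is a single fluorine attached straight to C9. In the difluoromethyl member it is a difluoromethyl group, joined to C9 through its own carbon, which bears two fluorines and one hydrogen. The products are bicyclic: a three-membered ring fused to a six-membered ring. C8 closes the new ring and keeps both its fluorines. C9 and C5 sit at the ring fusion, with the changed group still on C9 and the hydrogen still on C5.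

Which barrier is the lower is said only for gaps over 1.0 kcal/mol; one set of geometries, from B3LYP-D3(BJ)/def2-SVP, serves both levels; both members' barriers are counted from the separated molecules; all barriers here are electronic energies in the gas phase. At M06-2X/def2-TZVP one finds a barrier of 4.8 kcal/mol for the fluoro member and of 9.1 kcal/mol for the difluoromethyl member; between the two lies a gap of 4.3 kcal/mol, the fluoro member being the lower. At ωB97M-V/def2-TZVP the calculation gives 6.7 kcal/mol for the fluoro member and 11.5 kcal/mol for the difluoromethyl member: the fluoro member has the lower one, by 4.8 kcal/mol. Between M06-2X/def2-TZVP and ωB97M-V/def2-TZVP the two barriers move by +1.9 kcal/mol (the fluoro member) and +2.4 kcal/mol (the difluoromethyl member); the gap between the two, counted as the difluoromethyl member's barrier less the fluoro member's, changes from +4.3 kcal/mol to +4.8 kcal/mol, by 0.5 kcal/mol. For the 104 pairs counted in this class, which 75 reactions make up, by size, the median move is 2.3 kcal/mol for a barrier and 0.1 kcal/mol for a gap, and eight gaps of ten move by 0.2 kcal/mol or less; 74 of the pairs have a gap that is called at M06-2X/def2-TZVP: at ωB97M-V/def2-TZVP the order is kept in 69 of these, turned round in none and too close to call in 5; this pair is among those counted. When a further pair of the class is taken up, the gap at ωB97M-V/def2-TZVP is usually found within 0.2 kcal/mol of the gap at M06-2X/def2-TZVP; against a gap's 0.1 kcal/mol, a barrier's own median move is 2.3 kcal/mol: twice as much or more; none of these numbers says how accurate either level is. For this pair the gap's move is 0.5 kcal/mol: beyond the 0.2 kcal/mol of eight in ten; the fluoro member has the lower barrier at M06-2X/def2-TZVP and at ωB97M-V/def2-TZVP alike: the order holds.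

How often such an estimate holds was counted on some computed cases of the class; for further cases it may hold less often.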